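The question is how high the barrier is for each of the two orientations of `[O-][N+]#CBr` across the double bond of `C=C(C)S(C)(=O)=O`.

In `Br[C:5]#[N+:2][O-:6]`, C5 carries the bromine and is triple-bonded to N2. N2 has a positive formal charge and is bonded to O6, which has a negative one. In `CS(=O)(=O)[C:1](C)=[CH2:9]`, C1 carries a methyl group and a methylsulfonyl group, and C9 at the other end of the double bond is a bare methylene. C1 is therefore the substituted carbon of the alkene.

Two bonds form on each path, and only their pairing differs. The substituted carbon at carbon path joins C5 to C1 and O6 to C9, and it ends at `C[C@@:1]1(S(C)(=O)=O)[CH2:9][O:6][N:2]=[C:5]1Br`. The substituted carbon at oxygen path joins C5 to C9 and O6 to C1, and it ends at `C[C@@:1]1(S(C)(=O)=O)[CH2:9][C:5](Br)=[N:2][O:6]1`. Each of the two products is a ring of five atoms. In the first, the bromine-bearing carbon stands next to the carbon with the methyl and sulfonyl groups; in the second, the methylene stands between them. On either path C1-C9 drops to a single bond and C5-N2 drops to a double bond.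

The forecaster reasoned that the bromine on C5 would make the carbon end the awkward end of the dipole. The forecaster expected that bringing that end up to C1 would push the methyl and sulfonyl groups against the bromine. O6 should be the slim end, and it should go to C1 with no such contact. The forecaster argued that the sulfonyl group would polarize the double bond, and that C9 would carry the larger coefficient of the low-lying empty orbital. The forecaster mistook the carbon end of the dipole for the nucleophilic terminus, which in a nitrile oxide is the oxygen; on that premise, the carbon end should prefer C9, and the oxygen should sit better at the substituted carbon. It reasoned that the methyl group on C1 would add a mild push in the same direction. The forecaster expected that the path forming C5-C9 and O6-C1 would have the lower barrier, and that a clear gap would separate the two.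

The setting, unless another is named: electronic energy, ωB97M-V/def2-TZVP//B3LYP-D3(BJ)/def2-SVP, the gas phase, with a barrier measured from the separated molecules. On the order of the two barriers, the blind forecast that the substituted carbon at oxygen path would have the lower barrier holds: the barrier in electronic energy above the separated molecules at ωB97M-V/def2-TZVP//B3LYP-D3(BJ)/def2-SVP in the gas phase on the substituted carbon at carbon path, 9.9 kcal/mol, is higher than that on the substituted carbon at oxygen path, 8.3 kcal/mol. The blind forecast of 4.0 kcal/mol for the gap by which the substituted carbon at oxygen path would lie below the other, both barriers taken in electronic energy above the separated molecules at ωB97M-V/def2-TZVP//B3LYP-D3(BJ)/def2-SVP in the gas phase, came out 2.4 kcal/mol too large.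

Stated as one difference, the barrier in electronic energy above the separated molecules at ωB97M-V/def2-TZVP//B3LYP-D3(BJ)/def2-SVP in the gas phase of the substituted carbon at oxygen path lies 1.6 kcal/mol below that of the substituted carbon at carbon path. The substituted carbon at oxygen path is favoured over the substituted carbon at carbon path, of the paths computed.

What remains is the shape of the two transition states, in each of which the reacting atoms form a ring of five atoms. Bond orders are Wiberg bond orders in the IAO basis, at B3LYP-D3(BJ)/def2-SVP. The saddle point of the first path has C5-C1 at 2.30 Å and O6-C9 at 2.19 Å at the transition state of the substituted carbon at carbon path. There, C5-C1 stands at 27% of its change in bond order, and O6-C9 stands at 28% of its change in bond order. At the transition state of the substituted carbon at carbon path, O6-C9 and C5-C1 are about equally far along.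

Turning to the second path, its saddle point has C5-C9 at 2.24 Å and O6-C1 at 2.47 Å at the transition state of the substituted carbon at oxygen path. In this structure, C5-C9 stands at 26% of its change in bond order, and O6-C1 stands at 17% of its change in bond order. The transition state is early in both paths.

On the product side, the reaction energy in electronic energy between the separate, relaxed molecules of the two sides at ωB97M-V/def2-TZVP//B3LYP-D3(BJ)/def2-SVP in the gas phase on the substituted carbon at carbon path, -56.2 kcal/mol, is higher than that on the substituted carbon at oxygen path, -60.0 kcal/mol.

For comparison, the barrier in electronic energy above the separated molecules at B3LYP-D3(BJ)/def2-SVP in the gas phase on the substituted carbon at carbon path, 3.6 kcal/mol, and that on the substituted carbon at oxygen path, 2.7 kcal/mol, are about the same.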